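How do this ketene and this aldehyde join, and how high is the barrier of that step?

Let us start from the structures as drawn, and read what sits on each reacting atom: `CO[C:8](C)=[C:4]=O.C1CC([CH:3]=[O:1])C1>>CO[C@@:8]1(C)[C:4](=O)[O:1][C@H:3]1C1CCC1`.

The step drawn here, read from left to right, is a [2+2] cycloaddition of a ketene with a carbonyl compound to a beta-lactone.

The ketene carries a methoxy group and a methyl group on C8, and C8 is joined to C4 by a double bond. C4 has no substituent of its own: its other double bond goes to the ketene's oxygen, so it stands between two double bonds. Neither of these two carbons has a hydrogen on it.

The partner is cyclobutanecarbaldehyde. Its carbonyl carbon C3 carries one hydrogen and a cyclobutyl group, and it is doubly bonded to O1, which has no other neighbour. The cyclobutane ring has four carbons, and none of its bonds is on the list of those that change.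

Now the changes. Two bonds form, and they link the two molecules at two places. C8-C3 forms between the substituted ketene carbon and the aldehyde carbon. C4-O1 forms between the central ketene carbon and the aldehyde oxygen. In the same step, C8-C4 drops to a single bond and C3-O1 drops to a single bond. No bond breaks and no atom leaves, so the product holds every atom of both molecules.

What is new in the product is one ring of four members, with two carbons from the ketene and one carbon and one oxygen from the aldehyde. C8 now bears the methoxy group, the methyl group, C3 and C4. C3 bears its hydrogen, the cyclobutyl group, O1 and C8. C4 bears its carbonyl oxygen and O1, an ester group inside the ring.

Counted from the separated molecules; in this class two molecules meet at the saddle point; all at B3LYP-D3(BJ)/def2-SVP, geometries and harmonic frequencies too, as ideal gases at 298.15 K and 1 atm each.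

Added here are the changes in zero-point energy and thermal enthalpy and the entropy term, which is minus the temperature times the change in entropy.

The barrier goes from 9.7 kcal/mol in electronic energy to 24.7 kcal/mol in free energy: by +15.0 kcal/mol.

Two molecules become one unit at the saddle point, so free motion turns into vibration: the entropy term alone comes to +14.3 kcal/mol.

Over 380 counted reactions of the class: a median of +14.2 kcal/mol, +13.6 kcal/mol to +15.1 kcal/mol for four in five; here it lies inside that range.

A margin of 0.9 kcal/mol around the electronic barrier plus 14.2 kcal/mol took in at least four in five of these reactions: keep it for a further reaction.

Here: 9.7 kcal/mol plus 14.2 kcal/mol makes 23.9 kcal/mol, against 24.7 kcal/mol computed: 0.8 kcal/mol apart, inside the margin.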